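`[CH:3]#[N+:6][CH2-:2].CN(C)C(=O)[CH:4]=[C:9](C)C>>CN(C)C(=O)[C@@H:4]1[CH2:2][N:6]=[CH:3][C:9]1(C)C`

`[CH:3]#[N+:6][CH2-:2].COC(OC)[CH:4]=[C:9](C)C>>COC(OC)[C@@H:4]1[CH2:2][N:6]=[CH:3][C:9]1(C)C`

As drawn, from left to right, either reaction is a 1,3-dipolar cycloaddition of a nitrile ylide to an alkene.

One thing changes between the two structures: the group on C4, an atom that gains a bond in the reaction. The dimethylcarbamoyl member carries a dimethylcarbamoyl group there, a carbonyl carbon bonded to a dimethylamino nitrogen. The dimethoxymethyl member carries a dimethoxymethyl group, a carbon holding one hydrogen and two methoxy groups.

Everything else in the starting materials is shared. Both members use the same nitrile ylide, a chain of C3, N6 and C2: C3 carries one hydrogen and is triple-bonded to N6, which bears the positive charge, and C2 is a methylene carbon with the negative charge. In each alkene, C9 carries two methyl groups, and C4 carries one hydrogen beside the changed group.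

In both reactions two bonds form: C3-C9 joins the hydrogen-bearing end of the ylide to the carbon with the two methyl groups, and C2-C4 joins the methylene end to the other alkene carbon. No bond breaks. C9-C4 drops to a single bond, and the triple bond between C3 and N6 becomes a double bond.

Each product is a five-membered ring of four carbons and one nitrogen, with a carbon-nitrogen double bond in it. One ring carbon holds two methyl groups, and the ring carbon next to it holds the group of that member.

Either member's barrier starts from the separated molecules; one set of geometries, from B3LYP-D3(BJ)/def2-SVP, serves both levels; electronic energy and the gas phase apply to every barrier here; which barrier is the lower is said only for gaps over 1.0 kcal/mol.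

At B3LYP-D3(BJ)/def2-SVP the barrier is 2.6 kcal/mol for the dimethylcarbamoyl member and 5.2 kcal/mol for the dimethoxymethyl member; between the two lies a gap of 2.6 kcal/mol, the dimethylcarbamoyl member being the lower.

For the dimethylcarbamoyl member the barrier at B3LYP-D3(BJ)/def2-TZVP is 4.9 kcal/mol, for the dimethoxymethyl member it is 7.2 kcal/mol: the two lie 2.3 kcal/mol apart, and the dimethylcarbamoyl member has the lower barrier.

The barriers move by +2.3 kcal/mol for the dimethylcarbamoyl member and by +2.0 kcal/mol for the dimethoxymethyl member between B3LYP-D3(BJ)/def2-SVP and B3LYP-D3(BJ)/def2-TZVP; with its sign, as the dimethoxymethyl member's barrier less the dimethylcarbamoyl member's, the gap reads +2.6 kcal/mol and then +2.3 kcal/mol: a move of 0.3 kcal/mol.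

For the 128 pairs counted in this class, which 130 reactions make up, the median size of a barrier's move is 2.0 kcal/mol, that of a gap's move 0.2 kcal/mol; 0.5 kcal/mol or less is the move of eight gaps in ten; of the 94 pairs with a called gap at B3LYP-D3(BJ)/def2-SVP the order is the same at B3LYP-D3(BJ)/def2-TZVP for 92, the other way round for none and too close to call for 2; this pair is one of those counted.

When a further pair of the class is taken up, the gap at B3LYP-D3(BJ)/def2-SVP carries over to B3LYP-D3(BJ)/def2-TZVP as it is, within 0.5 kcal/mol in eight cases of ten; a single barrier is another matter: its median move, 2.0 kcal/mol, is at least twice the gap's, 0.2 kcal/mol; these numbers leave aside how near either level comes to the truth.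

The gap of this pair moves by 0.3 kcal/mol, which lies within the 0.5 kcal/mol that covers eight cases of ten; the pair's order holds: the dimethylcarbamoyl member has the lower barrier at B3LYP-D3(BJ)/def2-SVP and at B3LYP-D3(BJ)/def2-TZVP.

How often such an estimate holds was counted on some computed cases of the class; for further cases it may hold less often.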